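Which bonds are made and broken in the step `C/[N+:5]([CH2-:2])=[CH:1]\[C:7](C)=O.CC[C:8]#[C:9]C>>CC[C:8]1=[C:9](C)[C@@H:1]([C:7](C)=O)[N:5](C)[CH2:2]1`, and what sits at its reacting atoms?

As drawn, from left to right, this step is a 1,3-dipolar cycloaddition of an azomethine ylide to an alkyne.

Two bonds have to be made, C1-C9 and C2-C8, and no bond has to be broken outright. C9-C8, a triple bond in the alkyne, drops to a double bond, and C1-N5, a double bond in the ylide, drops to a single bond. The ylide `[CH2-:2]/[N+:5](C)=[CH:1]/[C:7](C)=O` carries a positive formal charge on N5 and a negative formal charge on C2, a methylene end. N5 is double-bonded to C1 and bears a methyl group. C1 bears one hydrogen and an acetyl group, with C7 as its carbonyl carbon. In the alkyne `C[C:9]#[C:8]CC`, C9 bears a methyl group and C8 an ethyl group. The product `CC[C:8]1=[C:9](C)[C@@H:1]([C:7](C)=O)[N:5](C)[CH2:2]1` is a neutral five-membered ring of C1, C9, C8, C2 and N5. In it C1 is a stereocentre, drawn with one configuration.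

Nothing was optimised in a solvent model: the gas-phase geometries are kept, and the energy in such a model is computed on them as they are; a barrier is counted from the separated molecules; every barrier here is an electronic energy at B3LYP-D3(BJ)/def2-SVP. From the gas phase to a conductor-like polarizable continuum model of toluene this step's barrier goes from 4.1 kcal/mol to 5.7 kcal/mol, a shift of +1.6 kcal/mol with the change of medium. With 208 steps of this class counted, the same change of medium shifts the barrier by +1.5 kcal/mol in the median, and by +1.0 kcal/mol to +1.8 kcal/mol in eight of ten; this step is not one of the counted; it lies within that span. When a further step of the class is taken up, the estimate of the barrier in the conductor-like model of toluene is the value in the gas phase plus 1.5 kcal/mol, the margin being 0.5 kcal/mol (so far does the span reach from its median); what the margin covers is the shift's spread among the counted steps, not a model's error. Worked through for this step, 4.1 kcal/mol plus 1.5 kcal/mol equals 5.6 kcal/mol; the calculation in the conductor-like model of toluene gives 5.7 kcal/mol; the two lie 0.1 kcal/mol apart, inside the margin; with nothing added the gap would be 1.6 kcal/mol.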